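`C/[C:1](=C/N)[O:9][C:5](=O)[NH:3]C`

I start with the drawing. C1 carries a methyl group, a double bond to a carbon with an amino group on it, and O9. O9 is bonded to C5, the carbonyl carbon. C5 is also bonded to N3, and N3 holds a methyl group and a hydrogen. So a carbamate group sits on C1 through O9.

I write the step down: `C/[C:1](=C/N)[O:9][C:5](=O)[NH:3]C>>C/[C:1](=C/N)[NH:3]C.O=[C:5]=[O:9]`.

I compare the two sides. On the right, N3 is bonded to C1, and C5 has gone off with O9 and its carbonyl oxygen as carbon dioxide. I commit to the bond list. N3-C1 forms. C1-O9 breaks. C5-N3 breaks. C5-O9 rises to a double bond. At the saddle point, the reacting atoms C1, O9, C5 and N3 form a ring of four atoms.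

The saddle point and the minima on both sides were optimised at B3LYP-D3(BJ)/def2-SVP in the gas phase. Every other level here is a single point on those structures. Three questions are open. How high is the barrier for this step? What is the reaction energy? How far do these numbers differ from level to level?

Unless something else is named, an energy here is an electronic energy at B3LYP-D3(BJ)/def2-SVP in the gas phase, and a barrier is counted from the minimum at the reactant end of the path. I begin with the level that produced the structures. The calculation gives a barrier in electronic energy above the minimum at the reactant end of the path at B3LYP-D3(BJ)/def2-SVP in the gas phase that comes to 58.1 kcal/mol. Next comes a reaction energy of -8.9 kcal/mol in electronic energy between the minima at the two ends of the path at B3LYP-D3(BJ)/def2-SVP in the gas phase.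

Now I keep the basis set and take away the dispersion term. That leaves a barrier in electronic energy above the minimum at the reactant end of the path at B3LYP/def2-SVP//B3LYP-D3(BJ)/def2-SVP in the gas phase that comes to 58.9 kcal/mol. Beside it stands a reaction energy of -9.9 kcal/mol in electronic energy between the minima at the two ends of the path at B3LYP/def2-SVP//B3LYP-D3(BJ)/def2-SVP in the gas phase. At B3LYP-D3(BJ)/def2-SVP, in electronic energy, the D3(BJ) dispersion term moves the barrier, counted from the minimum at the reactant end of the path, by 0.8 kcal/mol, which counts as about the same.

One more single point remains on the same structures. Here I have a barrier in electronic energy above the minimum at the reactant end of the path at ωB97M-V/def2-TZVP//B3LYP-D3(BJ)/def2-SVP in the gas phase that comes to 57.9 kcal/mol. With it goes a reaction energy of -9.7 kcal/mol in electronic energy between the minima at the two ends of the path at ωB97M-V/def2-TZVP//B3LYP-D3(BJ)/def2-SVP in the gas phase. In electronic energy in the gas phase, the change from B3LYP-D3(BJ)/def2-SVP to ωB97M-V/def2-TZVP//B3LYP-D3(BJ)/def2-SVP moves the barrier, counted from the minimum at the reactant end of the path, by 0.2 kcal/mol, which counts as about the same.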